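In the ketone `C[C@H:5]1[C:8](=[O:1])[CH2:4][CH:9]=[C:3]1c1ccc(Br)cc1`, the carbonyl carbon C8, double-bonded to O1, is flanked by two carbons: C5, a stereocentre bearing a methyl group and one hydrogen, and the methylene carbon C4. C5 is also bonded to C3, which carries a para-bromophenyl group and is joined by a double bond to C9, a carbon bearing one hydrogen. C9 is bonded to C4, and this completes a five-membered ring. The whole reaction is `C[C@H:5]1[C:8](=[O:1])[CH2:4][CH:9]=[C:3]1c1ccc(Br)cc1>>C/[CH:5]=[C:3](/c1ccc(Br)cc1)[CH:9]=[CH2:4].[C-:8]#[O+:1]`. As drawn, from left to right, this step is a cheletropic loss of carbon monoxide from a cyclic ketone to a diene. Two bonds break, C5-C8 and C4-C8, and both are ring bonds at the carbonyl carbon. C8 and O1 end as carbon monoxide, drawn with a triple bond, a negative formal charge on C8 and a positive one on O1. In the open chain, C5-C3 rises to a double bond, C9-C4 rises to a double bond, and C3-C9 drops to a single bond. The methyl group on C5 stands trans to the bromophenyl group on C3 across the new double bond, and C4 is now a terminal methylene carbon. Both barriers count from the reactant at its lowest located minimum, at B3LYP-D3(BJ)/def2-SVP in the gas phase, with geometries and harmonic frequencies of that level; in this class one molecule passes through the saddle point. The energy that vibrations keep at absolute zero, the zero-point energy, differs between starting point and saddle point: that difference is added to the electronic barrier. This step has an electronic barrier of 56.9 kcal/mol; with zero-point energy it stands at 54.1 kcal/mol: a correction of -2.8 kcal/mol. 386 steps of the class are counted: their median correction is -2.5 kcal/mol, and four of five run from -2.8 kcal/mol to -2.3 kcal/mol; this step's correction lies at the lower end of that range. An estimate for a further step of the class: its electronic barrier with 2.5 kcal/mol taken off, give or take 0.3 kcal/mol; at least four counted steps in five bear that out. Applied here the rule yields 54.4 kcal/mol, the calculation 54.1 kcal/mol; that leaves 0.3 kcal/mol, which is inside the margin.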